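What sits on the reacting atoms? You read it off the step as drawn, `O=[N+]([O-])c1ccc([C@@H:11]2[CH:1]=[CH:10][CH2:8][CH:5]=[CH:6]2)cc1>>O=[N+]([O-])c1ccc(-[c:11]2[cH:1][cH:10][cH:8][cH:5][cH:6]2)cc1.[H][H]`: C11 carries H11 and a para-nitrophenyl group, and C8 carries H8 and one further hydrogen. As drawn, from left to right, this step is a loss of dihydrogen from a cyclohexa-1,4-diene to an arene.

What is the reactant, then? You find two six-membered rings joined by one single bond: a benzene ring with a nitro group, and the diene ring. The nitro group stands para to that joining bond. In the diene ring, C11 is bonded to C1 and C6, C8 is bonded to C10 and C5, and the two double bonds are C1-C10 and C5-C6. C1, C10, C5 and C6 each carry one hydrogen.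

What stands on the right? Two molecules. One is `O=[N+]([O-])c1ccc(-[c:11]2[cH:1][cH:10][cH:8][cH:5][cH:6]2)cc1`, two benzene rings joined by a single bond, one of them with the nitro group. The other is `[H][H]`, dihydrogen, made up of H11 and H8. Which bond is new? H11-H8 forms. Which bonds are gone? C11-H11 breaks and C8-H8 breaks.

And the ring carbons? In the product, C11, C1, C10, C8, C5 and C6 make up a benzene ring. C11-C1, C11-C6, C10-C8 and C8-C5, drawn single in the reactant, gain double-bond character. C1-C10 and C5-C6, drawn double in the reactant, are ring bonds of that benzene ring. C11 has three neighbours in the product: C1, C6 and a carbon of the nitro-bearing ring. C8 has C10, C5 and its one hydrogen.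

The comparison is of electronic energies in the gas phase; by reaction energy is meant the difference between the separate, relaxed molecules of the two sides; only the level of the energy changes: the geometries are those of B3LYP-D3(BJ)/def2-SVP. From B3LYP-D3(BJ)/def2-SVP to B3LYP-D3(BJ)/def2-TZVP this step's reaction energy goes from -5.1 kcal/mol to -6.9 kcal/mol: the reaction energy shifts by -1.8 kcal/mol. Among the 117 steps counted for this class, shifts run from -2.1 kcal/mol to -1.6 kcal/mol in eight cases of ten, with a median of -1.9 kcal/mol; this step, one of those counted, lies inside that span. As to a further step of the class, the estimate of the reaction energy at B3LYP-D3(BJ)/def2-TZVP is the value at B3LYP-D3(BJ)/def2-SVP less 1.9 kcal/mol, with a margin of 0.3 kcal/mol, as far as that span reaches from the median; that margin is on the change of level alone. Applied to this step, the rule turns -5.1 kcal/mol into -7.0 kcal/mol (less 1.9 kcal/mol); at B3LYP-D3(BJ)/def2-TZVP the calculation gives -6.9 kcal/mol, a gap of 0.1 kcal/mol, inside the margin.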